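`FC(F)[C:2]([O:9][CH2:6][CH:8]=[CH2:4])=[CH2:1]>>FC(F)[C:2](=[O:9])[CH2:1][CH2:4][CH:8]=[CH2:6]`

`Cc1ccc([C:2]([O:9][CH2:6][CH:8]=[CH2:4])=[CH2:1])cc1>>Cc1ccc([C:2](=[O:9])[CH2:1][CH2:4][CH:8]=[CH2:6])cc1`

The pair shown is made of two reactions of a single class: from left to right as drawn, a Claisen-type [3,3]-sigmatropic rearrangement of an allyl vinyl or allyl aryl ether, sulfide or amine each time.

The difluoromethyl member and the 4-methylphenyl member share one chain of six atoms, C1, C2, O9, C6, C8 and C4, and the same bonds change along it. On the left-hand side of each stands an ether. O9 links C2, which carries a double bond to the methylene carbon C1, to C6, the methylene of an allyl group that ends in a double bond between C8 and C4. On the right-hand side of each stands a ketone. C2 is now the carbonyl carbon, and from it a chain of four carbons runs through C1, C4, C8 and C6, ending in a double bond between C8 and C6.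

Reading across, the right-hand side has a new bond, C1-C4, and the O9-C6 bond is gone. C2-O9 rises to a double bond, and so does C6-C8. C1-C2 drops to a single bond, and so does C8-C4.

The one changed group is the one on C2: a difluoromethyl group in the difluoromethyl member, a 4-methylphenyl group in the 4-methylphenyl member. On both sides it sits directly on an atom whose bonds change, the alkene carbon on the left and the carbonyl carbon on the right. In the 4-methylphenyl member a ring carbon is bonded to C2, and the methyl group stands para to that carbon.

Either member's reaction energy is a difference between the reactant and the product, each at its lowest located minimum: right-hand side less left-hand side; only the medium changes; the reaction energies stay electronic and at B3LYP-D3(BJ)/def2-SVP; lower means more negative or less positive, and a lower member is named only where the two differ by more than 1.0 kcal/mol; reactants and products keep their gas-phase structures, and the solvent model is applied to these in a single-point calculation.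

In the gas phase, -18.4 kcal/mol is computed as the reaction energy of the difluoromethyl member, -20.8 kcal/mol as that of the 4-methylphenyl member; the 4-methylphenyl member's reaction energy is the lower of the two, by 2.4 kcal/mol.

The reaction energies in a conductor-like polarizable continuum model of toluene are -18.5 kcal/mol (the difluoromethyl member) and -21.6 kcal/mol (the 4-methylphenyl member); the difference comes to 3.1 kcal/mol, and the lower value belongs to the 4-methylphenyl member.

The difference, the 4-methylphenyl member's reaction energy less the difluoromethyl member's, is itself a reaction energy: that of a formal exchange, the 4-methylphenyl member's reaction run forwards and the difluoromethyl member's run backwards.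

Putting the conductor-like model of toluene in place of the gas phase shifts the difluoromethyl member's reaction energy by -0.1 kcal/mol and the 4-methylphenyl member's by -0.8 kcal/mol; that takes the difference from -2.4 kcal/mol to -3.1 kcal/mol: a change of 0.7 kcal/mol.

For this class the count runs over 1,477 pairs, which draw on 1,515 reactions: a pair's difference changes by a median of 0.3 kcal/mol, against 0.6 kcal/mol for a reaction energy alone, both as sizes; in eight pairs out of ten the change is 0.6 kcal/mol or less; for the 1,083 pairs that can be ranked in the gas phase, the ranking in the conductor-like model of toluene is the same in 1,015, reversed in none and too close to call in 68; this pair was itself counted.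

Looking ahead to the next pair of this class, the difference in the gas phase is kept as the estimate in the conductor-like model of toluene, with 0.6 kcal/mol either way covering eight cases out of ten; the lower member stays the lower in 1,015 of 1,083 pairs that can be ranked; for a single reaction energy the median shift is 0.6 kcal/mol, two times the difference's 0.3 kcal/mol or more; what is measured is the change of medium, not the error of the continuum model.

Carried over unchanged, this pair's difference would be off by 0.7 kcal/mol, outside the 0.6 kcal/mol allowed; the 4-methylphenyl member stays the lower member, in the gas phase and in the conductor-like model of toluene.

How often such an estimate holds was counted on some computed cases of the class; for further cases it may hold less often.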